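`CC(=O)[N-:1][N+:2](C)=[CH2:9].CS(=O)(=O)/[CH:3]=[CH:4]/C>>CC(=O)[N:1]1[N:2](C)[CH2:9][C@H:4](C)[C@H:3]1S(C)(=O)=O`

`CC(=O)[N-:1][N+:2](C)=[CH2:9].C/[CH:4]=[CH:3]/C=O>>CC(=O)[N:1]1[N:2](C)[CH2:9][C@H:4](C)[C@H:3]1C=O`

The two reactions shown share their class: either one, taken from left to right as drawn, is a 1,3-dipolar cycloaddition of an azomethine imine to an alkene.

The same azomethine imine stands on the left in both reactions. It has an acetyl group on N1, which carries the negative charge, while N2 carries the positive charge, a methyl group and the double bond to the methylene carbon C9. Its partner in both reactions is a separate molecule, an alkene with the double bond C3-C4 and a methyl group on C4. In the methylsulfonyl member, C3 carries a methylsulfonyl group; in the formyl member, C3 carries a formyl group. That is the one change between the two reactions. On the right of each arrow stands a single molecule with a five-membered ring made of N1, N2, C9, C4 and C3. Its two new bonds are C9-C4 and N1-C3. C9-N2 drops to a single bond, C4-C3 drops to a single bond, and the two formal charges are gone. The changed group is on C3 on both sides of the arrow, so it sits directly on an atom whose bonds change. On the left, C3 is one end of the alkene double bond; on the right, it is the ring carbon bonded to N1.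

Lower means further towards the negative; at 1.0 kcal/mol or less apart, two reaction energies are too close to call; reactants and products keep the structures optimised at B3LYP-D3(BJ)/def2-SVP, where their harmonic frequencies are computed as well; one definition serves both members: right-hand side less left-hand side, taken between the separate, relaxed molecules of the two sides; what is compared throughout is the reaction energy at B3LYP-D3(BJ)/def2-SVP in the gas phase; in the free energies the temperature is 298.15 K and each molecule is an ideal gas at 1 atm; a product that is one molecule has less free motion than the two reactants had, and only the free energy counts that loss of entropy.

The methylsulfonyl member's reaction energy in electronic energy amounts to -56.8 kcal/mol, the formyl member's to -43.8 kcal/mol: the methylsulfonyl member is lower in reaction energy by 13.0 kcal/mol.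

For the reaction energy in free energy the calculation returns -37.4 kcal/mol for the methylsulfonyl member and -25.6 kcal/mol for the formyl member; the methylsulfonyl member's reaction energy is the lower of the two, by 11.8 kcal/mol.

The difference, the formyl member's reaction energy less the methylsulfonyl member's, is itself a reaction energy: that of a formal exchange, the formyl member's reaction run forwards and the methylsulfonyl member's run backwards.

From electronic energy to free energy, +19.4 kcal/mol is the shift of the methylsulfonyl member's reaction energy and +18.2 kcal/mol that of the formyl member's; the difference reads +13.0 kcal/mol in electronic energy and +11.8 kcal/mol in free energy and so changes by 1.2 kcal/mol.

For this class the count runs over 113 pairs, which draw on 146 reactions: one reaction energy shifts by 18.5 kcal/mol and a pair's difference by 0.6 kcal/mol (median sizes); in eight pairs out of ten the difference changes by 1.0 kcal/mol at most; of 82 pairs with a lower member in electronic energy, that member is still the lower in free energy in 72, the other one in none, and the call is too close in 10; this pair was itself counted.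

If a further pair from the class is to be judged, the difference in electronic energy is kept as the estimate in free energy, with 1.0 kcal/mol either way covering eight cases out of ten; in 72 of the 82 ranked pairs the lower member stays the same; for a single reaction energy the median shift is 18.5 kcal/mol, two times the difference's 0.6 kcal/mol or more; the 1.0 kcal/mol reflects how the differences scatter, not how accurate the harmonic treatment is.

Held against that rule, this pair's difference changes by 1.2 kcal/mol, outside the rule's 1.0 kcal/mol; the methylsulfonyl member stays the lower member, in electronic energy and in free energy.

How often such an estimate holds was counted on some computed cases of the class; for further cases it may hold less often.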